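I keep seeing different numbers quoted as the barrier for this step: which one do I use, and how high is it?

Let us go slowly and begin with the drawing, `C[B:9](C)[CH2:3]/[CH:6]=[CH:1]/c1ccc(C#N)cc1>>C[B:9](C)[C@@H:1](c1ccc(C#N)cc1)[CH:6]=[CH2:3]`. Boron B9 carries two methyl groups and sits on the methylene carbon C3. Next to C3 stands C6, and C6 is double-bonded to C1. C1 bears a benzene ring with a cyano group at the position opposite. On the right-hand side, B9 sits on C1, the ring stays on C1, and C3 has become the methylene end of a vinyl group. So the B9-C1 bond forms and the B9-C3 bond breaks, while C3-C6 rises to a double bond and C6-C1 drops to a single bond.

As drawn, from left to right, this step is a 1,3-borotropic shift of an allylboron compound.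

Before any number, ask what one would expect from these structures alone. The forecaster reasoned that the empty orbital on boron would be a good acceptor. It expected new bonding to begin before the old bond was gone, and it judged that this would make the shift easy. It pictured the carbon chain as an allyl fragment with negative charge at its ends, and it reasoned that the cyano-bearing ring on C1 should spread that charge and ease the climb. The forecaster expected the energy balance of the step to run uphill. It reasoned that the alkene would lose its conjugation with the ring and would go from internal to terminal. It thought that boron on the benzylic carbon would bring too small a gain to repay that cost.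

Now a number needs a stated footing. What follows is electronic energy at ωB97M-V/def2-TZVP on geometries from B3LYP-D3(BJ)/def2-SVP in the gas phase wherever nothing else is named, with each barrier counted from the reactant at its lowest located minimum.

On that footing, the step has to clear a 13.4 kcal/mol barrier in electronic energy above the reactant at its lowest located minimum at ωB97M-V/def2-TZVP//B3LYP-D3(BJ)/def2-SVP in the gas phase. As for the height of this climb, the blind forecast of 13.0 kcal/mol for the barrier in electronic energy above the reactant at its lowest located minimum at ωB97M-V/def2-TZVP//B3LYP-D3(BJ)/def2-SVP in the gas phase came out 0.4 kcal/mol too low, which counts as a hit.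

Your different numbers come in here, since one saddle point can be scored at several levels. On the geometries optimised at B3LYP-D3(BJ)/def2-SVP, the saddle point's and those of the minima on both sides, the barrier in electronic energy above the reactant at its lowest located minimum in the gas phase comes to 16.2 kcal/mol at B3LYP-D3(BJ)/def2-SVP, 17.8 kcal/mol at B3LYP-D3(BJ)/def2-TZVP, 13.3 kcal/mol at ωB97X-D/def2-SVP, 14.5 kcal/mol at ωB97X-D/def2-TZVP and 13.4 kcal/mol at ωB97M-V/def2-TZVP. All of these belong to the same saddle point, and each can be set against the value from the level that supplied the geometries. Taking them in turn, in electronic energy in the gas phase, the change from B3LYP-D3(BJ)/def2-SVP to B3LYP-D3(BJ)/def2-TZVP//B3LYP-D3(BJ)/def2-SVP raises the barrier, counted from the reactant at its lowest located minimum, by 1.6 kcal/mol. Next, in electronic energy in the gas phase, the change from B3LYP-D3(BJ)/def2-SVP to ωB97X-D/def2-SVP//B3LYP-D3(BJ)/def2-SVP lowers the barrier, counted from the reactant at its lowest located minimum, by 2.8 kcal/mol. For the third comparison, in electronic energy in the gas phase, the change from B3LYP-D3(BJ)/def2-SVP to ωB97X-D/def2-TZVP//B3LYP-D3(BJ)/def2-SVP lowers the barrier, counted from the reactant at its lowest located minimum, by 1.6 kcal/mol.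

Last comes the place where the step leads. The step has a reaction energy of 3.9 kcal/mol in electronic energy between the minima at the two ends of the path at ωB97M-V/def2-TZVP//B3LYP-D3(BJ)/def2-SVP in the gas phase. It also has a reaction energy of 5.8 kcal/mol in electronic energy between the minima at the two ends of the path at B3LYP-D3(BJ)/def2-SVP in the gas phase. The two sides show a reaction energy of 4.4 kcal/mol in electronic energy between the separate, relaxed molecules of the two sides at ωB97M-V/def2-TZVP//B3LYP-D3(BJ)/def2-SVP in the gas phase. The blind forecast of 6.0 kcal/mol for the reaction energy in electronic energy between the separate, relaxed molecules of the two sides at ωB97M-V/def2-TZVP//B3LYP-D3(BJ)/def2-SVP in the gas phase came out 1.6 kcal/mol too high, which counts as a hit.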